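`CC/[C:1](C)=[S+:6]/[O-:7].COC(=O)[CH:2]=[CH2:9]>>CC[C@@:1]1(C)[S:6][O:7][C@@H:2](C(=O)OC)[CH2:9]1`

`C/[C:1](C1OCCO1)=[S+:6]\[O-:7].COC(=O)[CH:2]=[CH2:9]>>COC(=O)[C@H:2]1[O:7][S:6][C@@:1](C)(C2OCCO2)[CH2:9]1`

The two reactions shown share their class: either one, taken from left to right as drawn, is a 1,3-dipolar cycloaddition of a sulfine (a thiocarbonyl oxide) to an alkene.

Both the ethyl member and the 1,3-dioxolan-2-yl member take the same alkene on the left-hand side: C2 carries the methoxycarbonyl group, and C9 is the bare methylene end of the double bond C9-C2. Both also share the working part of the sulfine partner. C1 is double-bonded to S6, S6 carries a formal plus charge, and O7, bonded to S6, carries a formal minus charge. A methyl group stands on C1 in both.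

The right-hand side of each reaction is one molecule, a ring of five atoms running C1, S6, O7, C2, C9, with no formal charges left. Set against the left-hand side, it has two new bonds, C1-C9 and O7-C2. C1-S6 drops to a single bond, and C9-C2 drops to a single bond.

The one change between the members is the remaining group on C1. In the ethyl member that group is ethyl. In the 1,3-dioxolan-2-yl member it is the group of that name, a ring of five atoms holding two oxygens and joined through the carbon between them. On the left-hand side this group sits directly on C1, an atom whose bonds change. On the right-hand side it stands on that same atom, now a ring carbon bonded to S6 and C9.

What is compared throughout is the electronic reaction energy at B3LYP-D3(BJ)/def2-SVP; either member's reaction energy is a difference between the separate, relaxed molecules of the two sides: right-hand side less left-hand side; in the solvent model no structure is relaxed again: reactants and products stand as optimised in the gas phase; which member has the lower, that is the more negative, reaction energy is said only for differences above 1.0 kcal/mol.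

In the gas phase, -36.6 kcal/mol is computed as the reaction energy of the ethyl member, -44.3 kcal/mol as that of the 1,3-dioxolan-2-yl member: the 1,3-dioxolan-2-yl member is lower in reaction energy by 7.7 kcal/mol.

In a conductor-like polarizable continuum model of toluene the ethyl member shows a reaction energy of -34.7 kcal/mol, the 1,3-dioxolan-2-yl member one of -42.5 kcal/mol; the 1,3-dioxolan-2-yl member's reaction energy is the lower of the two, by 7.8 kcal/mol.

The difference, the 1,3-dioxolan-2-yl member's reaction energy less the ethyl member's, is itself a reaction energy: that of a formal exchange, the 1,3-dioxolan-2-yl member's reaction run forwards and the ethyl member's run backwards.

The ethyl member's reaction energy shifts by +1.9 kcal/mol between the gas phase and the conductor-like model of toluene; the 1,3-dioxolan-2-yl member's shifts by +1.8 kcal/mol; the difference reads -7.7 kcal/mol in the gas phase and -7.8 kcal/mol in the conductor-like model of toluene and so changes by 0.1 kcal/mol.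

The count for this class covers 480 pairs built from 376 reactions: a pair's difference changes by a median of 0.3 kcal/mol, against 1.8 kcal/mol for a reaction energy alone, both as sizes; in eight pairs out of ten the change is 0.5 kcal/mol or less; a lower member is named in the gas phase in 374 pairs; in the conductor-like model of toluene that member stays lower in 364, gives way in none, and the call is too close in 10; this pair was itself counted.

On a further pair from this class, the difference in the gas phase is kept as the estimate in the conductor-like model of toluene, with 0.5 kcal/mol either way covering eight cases out of ten; in 364 of the 374 ranked pairs the lower member stays the same; single reaction energies are shifted at least twice as much, 1.8 kcal/mol against 0.3 kcal/mol in the median; the accuracy of the continuum model is not what these counts test.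

In this pair the difference changes by 0.1 kcal/mol, within the rule's 0.5 kcal/mol; and the 1,3-dioxolan-2-yl member keeps the lower reaction energy from the gas phase to the conductor-like model of toluene.

How often such an estimate holds was counted on some computed cases of the class; for further cases it may hold less often.

The def2-SVP basis is too small for the bonds of oxidised sulfur. The gas-phase reaction energies are better taken from ωB97M-V/def2-TZVP, which on the same geometries gives -29.2 kcal/mol for the ethyl member and -35.7 kcal/mol for the 1,3-dioxolan-2-yl member.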